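Take a seat beside the forecaster and look at what it had: two structures, the bonds that change, the level, the medium and the question. What was missing? Every number of the calculation, so it saw no energy, no length and no charge. This is the step it faced: `COC(=O)[C:1]#[N+:5][S-:2].C[C:7]1=[CH:4]C1>>COC(=O)[C:1]1=[N:5][S:2][C@@H:4]2C[C@:7]12C`.

Read the drawing with me. The step drawn here, read from left to right, is a 1,3-dipolar cycloaddition of a nitrile sulfide to an alkene. Partner A is `COC(=O)[C:1]#[N+:5][S-:2]`, which bears C1, S2 and N5, and partner B is `C[C:7]1=[CH:4]C1`, which bears C4 and C7. On partner A, C1 carries the ester group and is joined to N5, and N5 is joined to S2. On partner B, C4 and C7 are the two ends of a double bond inside a three-membered ring. C7 carries a methyl group, and C4 carries a hydrogen. Two bonds form, C1-C7 and S2-C4. You can also see that C7-C4 drops to a single bond, while C1-N5 is drawn triple on the left and double on the right. The product as drawn holds a five-membered ring fused to a three-membered ring.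

So what would you say from the drawing alone? The forecaster reasoned that the dipole would be intrinsically reactive. It reasoned that the ester group would lower the empty orbital of the dipole further. It thought that partner B would be a very willing partner as soon as its two alkene carbons began to pyramidalise. From these points, a low barrier above the complex should follow.

And the geometry? The forecaster reasoned that C1 would have to approach C7 over a methyl group. That bond should therefore still be long at the transition state. The forecaster reasoned that a large and polarisable sulfur attacking a carbon with only hydrogen on it would put S2-C4 comparatively close to its final length. With both forming bonds still long, the transition state should lie early along the path.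

Now open the calculation, and begin at the saddle point with the new carbon-carbon contact. The optimised structure has C1-C7 measuring 2.41 Å at the transition state. The forecast of 2.35 Å for C1-C7 was 0.06 Å too short, which counts as a hit. For scale, the path ends with C1-C7 measuring 1.51 Å at the product end of the path.

Cross over to the sulfur side of the ring. Here the optimised structure has S2-C4 measuring 2.87 Å at the transition state. The forecast of 2.45 Å for S2-C4 was 0.42 Å too short. For the same scale, the path ends with S2-C4 measuring 1.81 Å at the product end of the path.

Let us turn to energies. Energies are given in electronic energy at ωB97M-V/def2-TZVP//B3LYP-D3(BJ)/def2-SVP in the gas phase, unless something else is named, and a barrier is counted from the complex of the two partners. Which pair of frontier orbitals stands closer? The gap from the HOMO of partner A to the LUMO of partner B at B3LYP-D3(BJ)/def2-SVP, 7.0 eV, is larger than the gap from the HOMO of partner B to the LUMO of partner A at B3LYP-D3(BJ)/def2-SVP, 4.1 eV.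

What does it cost to bend the two molecules into shape? The electronic distortion energy of partner B at B3LYP-D3(BJ)/def2-SVP in the gas phase, 5.2 kcal/mol, is smaller than that of partner A, 10.3 kcal/mol. Against that cost stands an electronic interaction energy of -13.4 kcal/mol between the two distorted partners at the transition state at B3LYP-D3(BJ)/def2-SVP in the gas phase.

How high is the pass, then? Start with a barrier of 2.2 kcal/mol in electronic energy above the separated molecules at B3LYP-D3(BJ)/def2-SVP in the gas phase. Next comes a barrier of 11.8 kcal/mol in electronic energy above the complex of the two partners at ωB97M-V/def2-TZVP//B3LYP-D3(BJ)/def2-SVP in the gas phase. The blind forecast of 10.0 kcal/mol for the barrier in electronic energy above the complex of the two partners at ωB97M-V/def2-TZVP//B3LYP-D3(BJ)/def2-SVP in the gas phase was 1.8 kcal/mol too low, which counts as a hit.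

And where does the path end? The step closes with a reaction energy of -77.3 kcal/mol in electronic energy between the minima at the two ends of the path at ωB97M-V/def2-TZVP//B3LYP-D3(BJ)/def2-SVP in the gas phase.

One question remains, and it concerns the look of the saddle point. You need two definitions for it. By bond order is meant the Wiberg bond order in the IAO basis, by charge the IAO charge, at B3LYP-D3(BJ)/def2-SVP. The path runs in one stage. Does charge pass between the molecules on the way up? The calculation has a net charge of 0.00 e on partner A at the transition state and a net charge of 0.00 e on partner B at the transition state.

How far have the new bonds come? C1-C7 stands at 18% of its change in bond order at the transition state, and S2-C4 stands at 17% of its change in bond order. What about the two bonds that were multiple in the drawing? The same structure has C1-N5 with a bond order of 2.17 and C7-C4 with a bond order of 1.69. At the transition state, C1-C7 and S2-C4 are about equally far along. The two forming bonds have made 18% of their change in bond order on average at the transition state. The blind forecast that the transition state would be early holds: the transition state is early.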